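In `C/[N:4]=[CH:2]\C.N#[C:3][NH:6]N>>C[N:4]([C:3]#N)[CH:2](C)[NH:6]N`, methyl groups sit on both reacting atoms of the imine: C2 carries one beside a hydrogen, and N4, joined to C2 by the double bond, carries the other. The second molecule, `N#[C:3][NH:6]N`, is a hydrazine with a cyano group on one nitrogen: N6 carries that group, whose carbon is C3, beside a hydrogen and an amino group. Two carbon-nitrogen bonds form, a carbon-nitrogen bond breaks and a carbon-nitrogen double bond becomes a single bond: this pattern the step shares with the other members of its class, steps that start from two molecules, all from a public data set, all recomputed at one level. For the class it counts which bonds change and which of them share an atom, nothing else in the molecules; no member has more than 10 non-hydrogen atoms. C2 and N4 are the two ends of the double bond, and each takes a new partner from the hydrazine. The imine carbon C2 bonds to the nitrogen N6, and C2-N6 is a new bond. The imine nitrogen N4 bonds to the cyano carbon C3, and N4-C3 is a new bond. N6-C3 breaks, and C2-N4 drops to a single bond. At the saddle point the reacting atoms C2, N4, C3 and N6 form a ring of four atoms. In the product `C[N:4]([C:3]#N)[CH:2](C)[NH:6]N`, the cyano group stands on N4, and C2 bears two nitrogen atoms, N4 and N6, beside its methyl group and hydrogen. In this class two molecules meet at the saddle point; level, geometries and harmonic frequencies: B3LYP-D3(BJ)/def2-SVP, gas phase; both barriers count from the separated molecules. A barrier with zero-point energy is the electronic barrier plus the change in the energy that vibrations retain at absolute zero. For this step the calculation gives 40.9 kcal/mol in electronic energy and 42.3 kcal/mol with zero-point energy: its correction is +1.4 kcal/mol. +1.2 kcal/mol is the median correction over 102 of the class's steps, and +0.1 kcal/mol to +1.9 kcal/mol holds four in five of them; the step told here lies inside that range. With 1.2 kcal/mol added, the electronic barrier met the barrier with zero-point energy within 1.1 kcal/mol in at least four of five counted steps; the same serves for a further step of the class. Checked on this step itself: 42.1 kcal/mol from the rule, 42.3 kcal/mol from the calculation, a distance of 0.2 kcal/mol, inside the margin.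

How often such an estimate holds was counted on some computed cases of the class; for further cases it may hold less often.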